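`C/[N:8]=[N+:4](\C)[N-:2]C(=O)C(F)(F)F.COC(=O)[CH:1]=[CH2:9]>>COC(=O)[C@H:1]1[N:8](C)[N:4](C)[N:2](C(=O)C(F)(F)F)[CH2:9]1`

`C/[N:8]=[N+:4](\C)[N-:2]C(=O)C(F)(F)F.C=CC[CH:1]=[CH2:9]>>C=CC[C@H:1]1[N:8](C)[N:4](C)[N:2](C(=O)C(F)(F)F)[CH2:9]1`

The pair shown is made of two reactions of a single class: from left to right as drawn, a 1,3-dipolar cycloaddition of an azimine to an alkene each time.

The methoxycarbonyl member and the allyl member have the same azimine on the left-hand side, a chain of the three nitrogen atoms N8, N4 and N2. N8 carries a methyl group and is double-bonded to N4; N4 carries a methyl group and a formal positive charge; N2 carries a formal negative charge and a trifluoroacetyl group. The partner in each reaction is a terminal alkene, whose C1 is double-bonded to the methylene end C9. The right-hand side is one molecule without formal charges, built on a ring of five atoms in the sequence C1, N8, N4, N2, C9. Two bonds form: N8-C1 and N2-C9. N8-N4 drops to a single bond, and C1-C9 drops to a single bond. The one group that is changed sits on C1, an atom whose bonds change. In the methoxycarbonyl member, the carbonyl carbon of the methoxycarbonyl group is bonded directly to C1. In the allyl member, the methylene carbon of the allyl group is bonded directly to C1, and the double bond of that group lies one carbon further off. On the right-hand side, the same group stands on C1, now a ring carbon bonded to N8 and C9.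

For both members the reaction energy is taken between the separate, relaxed molecules of the two sides, right-hand side less left-hand side; neither the kind of energy nor the level changes: each number is an electronic reaction energy at B3LYP-D3(BJ)/def2-SVP; reaction energies are ranked with their signs, the more negative being the lower, and not ranked at 1.0 kcal/mol or less apart; reactants and products keep their gas-phase structures, and the solvent model is applied to these in a single-point calculation.

The methoxycarbonyl member's reaction energy in the gas phase amounts to -43.7 kcal/mol, the allyl member's to -45.6 kcal/mol: a difference of 1.9 kcal/mol, and the allyl member lies lower.

The methoxycarbonyl member has a reaction energy of -36.4 kcal/mol in a conductor-like polarizable continuum model of acetonitrile, the allyl member one of -39.7 kcal/mol; the difference comes to 3.3 kcal/mol, and the lower value belongs to the allyl member.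

Subtracting the methoxycarbonyl member's reaction energy from the allyl member's gives the energy of a formal exchange: the allyl member's reaction forwards, the methoxycarbonyl member's backwards.

As the medium changes, the methoxycarbonyl member's reaction energy shifts by +7.3 kcal/mol, the allyl member's by +5.9 kcal/mol; that takes the difference from -1.9 kcal/mol to -3.3 kcal/mol: a change of 1.4 kcal/mol.

For this class the count runs over 289 pairs, which draw on 214 reactions: the median shift of a reaction energy is 6.1 kcal/mol in size, the median change of a difference 1.0 kcal/mol; eight in ten differences change by 1.7 kcal/mol or less; 224 pairs can be ranked in the gas phase, and in the conductor-like model of acetonitrile the ranking is unchanged in 193, reversed in 1 and lost, as too close, in 30; this pair is part of that count.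

If a further pair from the class is to be judged, take the difference as it stands in the gas phase and use that value in the conductor-like model of acetonitrile: eight pairs out of ten stay within 1.7 kcal/mol; in 193 of the 224 ranked pairs the lower member stays the same; one reaction energy alone shifts by 6.1 kcal/mol in the median, at least double the 1.0 kcal/mol of a difference; what is measured is the change of medium, not the error of the continuum model.

The rule, applied to this pair, misses by 1.4 kcal/mol, within the 1.7 kcal/mol allowed; in the gas phase as in the conductor-like model of acetonitrile, the lower reaction energy belongs to the allyl member.

How often such an estimate holds was counted on some computed cases of the class; for further cases it may hold less often.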